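Start with the drawing: `C[N+:4](=[CH2:2])[N-:1]C(=O)C(F)(F)F.C[C:7]#[CH:9]>>C[N:4]1[CH2:2][CH:9]=[C:7](C)[N:1]1C(=O)C(F)(F)F`. N1 carries a negative charge and the trifluoroacetyl group. N4 carries a positive charge and a methyl group, and C2 is a methylene end double-bonded to N4. On the other molecule, C9 carries one hydrogen and C7 carries a methyl group.

As drawn, from left to right, this step is a 1,3-dipolar cycloaddition of an azomethine imine to an alkyne.

Two bonds form, C2-C9 and N1-C7, while C2-N4 drops to a single bond and C7-C9 drops to a double bond. The product is a five-membered ring that keeps one carbon-carbon double bond.

The forecaster reasoned that the trifluoroacetyl group would make the dipole harder to activate. It thought the alkyne a weak partner with only a methyl donor. It reasoned that the triple bond must bend at the transition state. The forecaster concluded that the barrier would lie above those of additions to activated alkenes.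

For the energy of reaction, the forecaster reasoned that two pi bonds would be traded for two new sigma bonds. It expected the charge-separated dipole to become a neutral ring. The forecaster concluded that energy should be released on balance, though the loss of the dipole's delocalization should temper it.

How high is the climb? What follows is electronic energy at ωB97M-V/def2-TZVP on geometries from B3LYP-D3(BJ)/def2-SVP in the gas phase, with each barrier counted from the separated molecules, wherever nothing else is named. The calculation finds a 10.9 kcal/mol barrier above the separated molecules, in electronic energy at ωB97M-V/def2-TZVP//B3LYP-D3(BJ)/def2-SVP in the gas phase. On that climb, the blind forecast of 22.0 kcal/mol for the barrier in electronic energy above the separated molecules at ωB97M-V/def2-TZVP//B3LYP-D3(BJ)/def2-SVP in the gas phase was 11.1 kcal/mol too high.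

Next come the other kinds of energy for the same saddle point. Counting zero-point motion, the step has a 12.0 kcal/mol barrier above the separated molecules, in electronic energy with zero-point energy at ωB97M-V/def2-TZVP//B3LYP-D3(BJ)/def2-SVP in the gas phase. Enthalpy gives an 11.4 kcal/mol barrier above the separated molecules, in enthalpy at ωB97M-V/def2-TZVP//B3LYP-D3(BJ)/def2-SVP in the gas phase. The barrier, counted from the separated molecules, moves by 0.5 kcal/mol when enthalpy takes the place of electronic energy at B3LYP-D3(BJ)/def2-SVP in the gas phase: the two values count as about the same.

The free energy of activation is the gap in free energy between the saddle point and the separated molecules, the quantity that governs the rate of the step. The first value of this kind is a 24.4 kcal/mol barrier above the separated molecules, in free energy (harmonic, 1 atm) at ωB97M-V/def2-TZVP//B3LYP-D3(BJ)/def2-SVP in the gas phase. The low-mode treatment brings a 24.3 kcal/mol barrier above the separated molecules, in free energy (low modes after Grimme, 1 atm) at ωB97M-V/def2-TZVP//B3LYP-D3(BJ)/def2-SVP in the gas phase. The other standard state gives a 22.5 kcal/mol barrier above the separated molecules, in free energy (harmonic, 1 M) at ωB97M-V/def2-TZVP//B3LYP-D3(BJ)/def2-SVP in the gas phase. With both changes the step stands at a 22.4 kcal/mol barrier above the separated molecules, in free energy (low modes after Grimme, 1 M) at ωB97M-V/def2-TZVP//B3LYP-D3(BJ)/def2-SVP in the gas phase.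

Now hold the structures and swap the method. Keeping the structures of the saddle point and of the minima on both sides as B3LYP-D3(BJ)/def2-SVP gave them, the barrier in electronic energy above the separated molecules in the gas phase is 5.0 kcal/mol at B3LYP-D3(BJ)/def2-SVP, 3.2 kcal/mol at B3LYP-D3(BJ)/6-31G(d), 4.1 kcal/mol at PBE0-D3(BJ)/def2-SVP, 10.4 kcal/mol at ωB97X-D/6-311+G(d,p) and 10.9 kcal/mol at ωB97M-V/def2-TZVP. Taken one at a time, going from B3LYP-D3(BJ)/def2-SVP to B3LYP-D3(BJ)/6-31G(d)//B3LYP-D3(BJ)/def2-SVP, in electronic energy in the gas phase, lowers the barrier, counted from the separated molecules, by 1.8 kcal/mol. Going from B3LYP-D3(BJ)/def2-SVP to PBE0-D3(BJ)/def2-SVP//B3LYP-D3(BJ)/def2-SVP, in electronic energy in the gas phase, moves the barrier, counted from the separated molecules, by 0.9 kcal/mol: the two values count as about the same. Going from B3LYP-D3(BJ)/def2-SVP to ωB97X-D/6-311+G(d,p)//B3LYP-D3(BJ)/def2-SVP, in electronic energy in the gas phase, raises the barrier, counted from the separated molecules, by 5.4 kcal/mol.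

Where does the step lead? The path ends at a -48.2 kcal/mol reaction energy between the minima at the two ends of the path, in electronic energy at ωB97M-V/def2-TZVP//B3LYP-D3(BJ)/def2-SVP in the gas phase. The geometry's own method gives a -48.4 kcal/mol reaction energy between the minima at the two ends of the path, in electronic energy at B3LYP-D3(BJ)/def2-SVP in the gas phase. The two sides come to a -59.0 kcal/mol reaction energy between the separate, relaxed molecules of the two sides, in electronic energy at ωB97M-V/def2-TZVP//B3LYP-D3(BJ)/def2-SVP in the gas phase. The blind forecast of -43.0 kcal/mol for the reaction energy in electronic energy between the separate, relaxed molecules of the two sides at ωB97M-V/def2-TZVP//B3LYP-D3(BJ)/def2-SVP in the gas phase was 16.0 kcal/mol too high.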